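The bonds to be made and broken are read from the reaction as drawn, `Fc1cc(F)cc([C:4]#[N+:5][S-:3])c1.CC(C)(C)[C:2]#[CH:1]>>CC(C)(C)[c:2]1[s:3][n:5][c:4](-c2cc(F)cc(F)c2)[cH:1]1`. Two bonds form, C4-C1 and S3-C2, and both belong to the same step. C4-C1 joins the nitrile carbon to the terminal alkyne carbon, the one that carries hydrogen. S3-C2 joins the sulfur to the alkyne carbon that carries the tert-butyl group. Neither C4-N5 nor C1-C2 is severed: each is drawn as a triple bond on the left and stands as a ring bond on the right.

The partner `Fc1cc(F)cc([C:4]#[N+:5][S-:3])c1` is a nitrile sulfide, a chain of three atoms, C4, N5 and S3, drawn with a positive charge on N5 and a negative charge on S3. C4 carries a benzene ring with fluorine at both positions meta to C4. The partner `[CH:1]#[C:2]C(C)(C)C` is a terminal alkyne, in which C1 bears hydrogen and C2 bears the tert-butyl group. The three-atom chain and the two alkyne carbons supply the five atoms of the isothiazole ring in the product `CC(C)(C)[c:2]1[cH:1][c:4](-c2cc(F)cc(F)c2)[n:5][s:3]1`: S3, N5, C4, C1 and C2, in that order around the ring. The pairing of C4 with C1 and of S3 with C2 places the tert-butyl group on the ring carbon bonded to sulfur and the difluorophenyl ring on the ring carbon bonded to nitrogen, with the hydrogen on C1 between them. The formal charges of N5 and S3 are gone in the product as drawn. What remains to ask is how high the barrier to this step stands.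

Energies are electronic, at B3LYP-D3(BJ)/def2-SVP; the barrier is counted from the complex of the two partners; each number in a solvent rests on single points at the gas-phase geometries and is set against the gas phase; 0.5 kcal/mol or less counts as about the same. The calculation finds a barrier of 13.8 kcal/mol in the gas phase. The conductor-like model raises the barrier by 1.1 kcal/mol in acetonitrile and raises it by 0.5 kcal/mol in toluene: the second counts as about the same as in the gas phase. SMD raises the barrier by 1.2 kcal/mol in acetonitrile and raises it by 0.8 kcal/mol in toluene. Which of the two continuum models is used, the conductor-like one or SMD, moves the barrier by no more than 0.5 kcal/mol for either solvent. The charges are IAO charges. The labelled atoms are, as drawn, the nitrile carbon C4, its nitrogen N5 and the sulfur S3 of the nitrile sulfide, with the alkyne carbons C1 and C2; at them C4-C1 and S3-C2 form, while C4-N5 and C1-C2 pass from triple bonds to ring bonds of the product. Signs aside, the labelled atoms bear about as much charge at the transition state as at the reactant end of the path. In every 100 steps computed alike whose labelled atoms bear about as much charge, signs aside, at the transition state, acetonitrile in the conductor-like model lowers the barrier in 46, raises it in 18 and leaves it about the same in 36: this step belongs to the 18 with the higher barrier; in SMD acetonitrile raises this step's barrier.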